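Let us put the step on the board: `C[C@H:5]1[CH:2]=[C:4](c2ccccc2Cl)[CH2:9][C:1]1=[O:3]>>C/[CH:5]=[CH:2]\[C:4](c1ccccc1Cl)=[CH2:9].[C-:1]#[O+:3]`.

On the left we have a ketone with a five-membered ring. C1 is the carbonyl carbon, with O3 on it. Its two ring neighbours are C5, which carries the methyl group and one hydrogen, and C9, a methylene. C5 is also bonded to C2, and C2 is doubly bonded to C4. C4 carries the ortho-chlorophenyl group and closes the ring through C9.

On the right, C1 and O3 stand apart as carbon monoxide, and C5, C2, C4 and C9 form an open chain. Two bonds break: C5-C1 breaks and C9-C1 breaks. C5-C2 rises to a double bond, and C4-C9 rises to a double bond. C2-C4 drops to a single bond, and C1-O3 rises to a triple bond.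

As drawn, from left to right, this step is a cheletropic loss of carbon monoxide from a cyclic ketone to a diene.

The saddle point of this step and the minima on both sides were optimised at B3LYP-D3(BJ)/def2-SVP. Every other level we bring in is a single point on those geometries. So we have three questions for the board. How high does the saddle point lie above the ketone? What does each of the other levels do to that barrier? And what energy separates the two sides of the arrow?

Before we write down any number, we fix our convention: energies are given in electronic energy at B3LYP-D3(BJ)/def2-SVP in the gas phase, unless something else is named, and a barrier is counted from the reactant at its lowest located minimum.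

We take the shifts ahead of the barriers, one functional after another, and within the first functional one basis set after another. First, set against B3LYP-D3(BJ)/def2-SVP, B3LYP/6-31G(d)//B3LYP-D3(BJ)/def2-SVP moves the barrier, counted from the reactant at its lowest located minimum, by 0.4 kcal/mol, which counts as about the same, both in electronic energy in the gas phase. Next, set against B3LYP-D3(BJ)/def2-SVP, B3LYP/def2-SVP//B3LYP-D3(BJ)/def2-SVP raises the barrier, counted from the reactant at its lowest located minimum, by 1.8 kcal/mol, both in electronic energy in the gas phase. Finally, set against B3LYP-D3(BJ)/def2-SVP, PBE0-D3(BJ)/def2-SVP//B3LYP-D3(BJ)/def2-SVP raises the barrier, counted from the reactant at its lowest located minimum, by 7.2 kcal/mol, both in electronic energy in the gas phase.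

Now we turn to the barriers themselves, keeping the same order of levels after the geometry's own. In the calculation, the barrier in electronic energy above the reactant at its lowest located minimum in the gas phase, always with the saddle point and the minima on both sides as optimised at B3LYP-D3(BJ)/def2-SVP, comes to 57.2 kcal/mol at B3LYP-D3(BJ)/def2-SVP, 56.8 kcal/mol at B3LYP/6-31G(d), 58.9 kcal/mol at B3LYP/def2-SVP and 64.4 kcal/mol at PBE0-D3(BJ)/def2-SVP.

That leaves the two ends of the arrow, with the ketone on one side and the diene and carbon monoxide as separate molecules on the other. For these the calculation has a 30.7 kcal/mol reaction energy in electronic energy between the separate, relaxed molecules of the two sides at B3LYP-D3(BJ)/def2-SVP in the gas phase. Then comes a 29.3 kcal/mol reaction energy in electronic energy between the separate, relaxed molecules of the two sides at B3LYP/6-31G(d)//B3LYP-D3(BJ)/def2-SVP in the gas phase. Next we write a 29.3 kcal/mol reaction energy in electronic energy between the separate, relaxed molecules of the two sides at B3LYP/def2-SVP//B3LYP-D3(BJ)/def2-SVP in the gas phase. The last entry on the board is a 41.1 kcal/mol reaction energy in electronic energy between the separate, relaxed molecules of the two sides at PBE0-D3(BJ)/def2-SVP//B3LYP-D3(BJ)/def2-SVP in the gas phase. Outside that comparison, ωB97M-V/def2-TZVP, which benchmarks usually find more accurate, gives this step a reaction energy of +26.2 kcal/mol on the same geometries.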